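`C/[C:6](N)=[N:1]\[CH2:8][NH2:4]`

What happens to the atoms in this step, and how high is its barrier?

Start with the groups at the reacting atoms: a methyl group and an unlabelled amino group sit on C6, and C8, a methylene carbon, bears the amino group of N4, as drawn in `C/[C:6](N)=[N:1]\[CH2:8][NH2:4]>>C[C:6](N)([N:1]=[CH2:8])[NH2:4]`.

A carbon-nitrogen bond forms, a carbon-nitrogen bond breaks, a carbon-nitrogen single bond becomes a double bond and a carbon-nitrogen double bond becomes a single bond: this step and the other members of its class, steps that start from one molecule, taken from a public data set and computed anew, share this pattern of bonds.

Membership goes by the changing bonds and by which of them share an atom, not by what else the molecule bears; the largest member has 10 non-hydrogen atoms.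

The reactant is an amidine with C6 as its amidine carbon: C6 is double-bonded to N1, and N1 is single-bonded to C8. The chain C6, N1, C8, N4 runs through all the reacting atoms, with N4 at its end. Reactant and product are isomers, one molecule on each side. Four bonds change among these atoms. C6-N4 forms, and C8-N4 breaks. C6-N1 drops to a single bond, and C8-N1 rises to a double bond. At the saddle point the reacting atoms form a ring of four atoms. The product is a methylene imine: C8 now bears two hydrogens and N1 alone, and C6 is a saturated carbon bearing three nitrogens, N1, N4 and the unlabelled one, beside its methyl group.

B3LYP-D3(BJ)/def2-SVP, gas phase, for energies, geometries and harmonic frequencies alike; in this class one molecule passes through the saddle point, and both barriers count from the minimum at the reactant end of the path.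

The zero-point energy is the vibrational energy left at absolute zero; the saddle point's share less the starting point's is added to the electronic barrier.

In electronic energy the barrier is 63.0 kcal/mol, with zero-point energy 61.2 kcal/mol: this step's correction comes to -1.8 kcal/mol.

-1.6 kcal/mol is the median correction over 99 of the class's steps, and -2.5 kcal/mol to -0.8 kcal/mol holds four in five of them; the step told here lies inside that range.

With only the electronic barrier of a further step in hand: take off 1.6 kcal/mol, keep 0.9 kcal/mol as margin; at least four of five counted steps lay inside.

On this step the rule predicts 61.4 kcal/mol, the calculation finds 61.2 kcal/mol, 0.2 kcal/mol away, inside the margin.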